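`CO[B:1](OC)[CH2:3]/[CH:4]=[CH:8]/C.FC[CH:6]=[O:7]`

Boron B1 in `CO[B:1](OC)[CH2:3]/[CH:4]=[CH:8]/C` carries two methoxy groups and the methylene carbon C3. C3 is joined to C4, C4 is double-bonded to C8, and C8 bears a methyl group. In the partner `FC[CH:6]=[O:7]`, the carbonyl carbon C6 carries a fluoromethyl group and is double-bonded to O7. Drawn in full, the step is `CO[B:1](OC)[CH2:3]/[CH:4]=[CH:8]/C.FC[CH:6]=[O:7]>>CO[B:1](OC)[O:7][C@@H:6](CF)[C@H:8](C)[CH:4]=[CH2:3]`. The step drawn here, read from left to right, is an allylboration of an aldehyde.

From the drawing, C8-C6 forms, B1-O7 forms and C3-B1 breaks. In the same step C8-C4 and C6-O7 drop to single bonds and C4-C3 rises to a double bond. At the transition state the reacting atoms form a ring of six atoms, in a boat shape.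

The forecaster reasoned that the fluoromethyl group would make C6 more electrophilic and lower the barrier. It thought the two methoxy groups would make B1 a weaker Lewis acid and raise the barrier. The methyl group on C8 should add some resistance to forming C8-C6. The forecaster argued that the contact between boron and oxygen would organise the ring, so B1-O7 should develop ahead of C8-C6. The forecaster reasoned that C8-C6 would still be long and C3-B1 only slightly stretched at the saddle point, so the transition state should be early. The path should run in a single stage through one transition state, with no intermediate.

For the calculation that follows, energies are given in electronic energy at B3LYP-D3(BJ)/def2-SVP in the gas phase, unless something else is named, and a barrier is counted from the complex of the two partners. Here by bond order is meant the Wiberg bond order in the IAO basis, by charge the IAO charge.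

Take the three bonds C8-C6, B1-O7 and C3-B1 on the climb. At 24% of the stretch of the path in which the bonds change the electronic energy at B3LYP-D3(BJ)/def2-SVP in the gas phase is 10.9 kcal/mol above the complex of the two partners, with C8-C6 at 2.63 Å (bond order 0.08), B1-O7 at 1.92 Å (0.31), C3-B1 at 1.65 Å (0.86).

Where does the transition state lie? The transition state lies at 50% of the stretch of the path in which the bonds change.

How high is that saddle point? The calculation gives a barrier in electronic energy above the complex of the two partners at ωB97M-V/def2-TZVP//B3LYP-D3(BJ)/def2-SVP in the gas phase that comes to 18.5 kcal/mol. Beside it stands a barrier in electronic energy above the complex of the two partners at B3LYP-D3(BJ)/def2-SVP in the gas phase that comes to 14.7 kcal/mol. The blind forecast of 16.0 kcal/mol for the barrier in electronic energy above the complex of the two partners at B3LYP-D3(BJ)/def2-SVP in the gas phase came out 1.3 kcal/mol too high, which counts as a hit.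

The blind forecast that the transition state would be early holds: judged by how far the bond changes have come at the transition state, 39% on average (under 40% early, over 60% late), the transition state is early; the per cent of the stretch says where it lies on the way, which is another measure.

Do B1-O7 and C3-B1 change together or one after the other? Along the path C3-B1 lags behind B1-O7. In numbers, B1-O7 reaches half of its change at 41% of the stretch of the path in which the bonds change, and C3-B1 reaches half of its change at 64% of that stretch.

On the two new bonds, the blind forecast that B1-O7 would change before C8-C6 along the path has the numbers leaning in its favour: the bond orders on the climb put B1-O7 ahead, though the lead is not wide enough on every measure for a firm call.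

The forecast that the path would run in one stage holds: the path runs in one stage.

The bond to look at now is C3-B1, with C8-C6 and B1-O7 beside it. At 100% of the stretch of the path in which the bonds change the electronic energy at B3LYP-D3(BJ)/def2-SVP in the gas phase is 17.1 kcal/mol below the complex of the two partners, with C8-C6 at 1.59 Å (bond order 0.92), B1-O7 at 1.38 Å (1.07), C3-B1 at 2.42 Å (0.09).

At 100% of that stretch the path is not yet at its end: the energy there lies 18.6 kcal/mol above the minimum at the product end of the path. For the step as drawn, the calculation finds a reaction energy in electronic energy between the minima at the two ends of the path at B3LYP-D3(BJ)/def2-SVP in the gas phase that comes to -35.7 kcal/mol.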